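`Brc1ccc([C:5](C(Cn2ccnc2)Cn2ccnc2)=[O:2])s1.[RuH2:3]<-1<-2(<-[P](C)(CC[NH:6]1CC[P]2(C)C)C)<-[C-]#[O+]`

Start with what stays the same on each side of the step: N6 keeps H6 and its bond to Ru3, O2 stays on C5, and the bromine-bearing ring and the side arms with their nitrogen rings go along untouched. Your question was this: how high is the climb from hydride to ketone? Here is the step: `Brc1ccc([C:5](C(Cn2ccnc2)Cn2ccnc2)=[O:2])s1.[RuH2:3]<-1<-2(<-[P](C)(CC[NH:6]1CC[P]2(C)C)C)<-[C-]#[O+]>>Brc1ccc([C@@H:5](C(Cn2ccnc2)Cn2ccnc2)[O-:2])s1.[RuH+:3]<-1<-2(<-[NH:6](CC[P]2(C)C)CC[P]1(C)C)<-[C-]#[O+]`. The change drawn is a hydride transfer from ruthenium to a carbonyl carbon, which gives an ion pair. An arrow in the drawing is a bond whose two electrons come from the ligand. The source of both energies and geometries is the neural network potential OrbMol v2. The two molecules lie together as one complex at the start. The ligands on Ru3 at the start include carbon monoxide and an amine pincer with two dimethylphosphino arms. In the drawing C5-H3 forms while Ru3-H3 breaks. This is a single step of the cycle, from a complex treated as formed. The step ends at an ion pair, in which O2 is held by H6 on N6. It is not drawn, but at the end H3 is still held by Ru3 as well.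

The forecaster saw the drawing, the kind of step, the method and a note on the starting form, and no number. The forecaster reasoned that the metal's hydrides, opposite each other, pushed hard against each other and left H3 hydridic and loosely held. It judged that the electron-rich amine pincer with its small donating arms kept the metal rich despite what the carbon monoxide accepted, and it expected delivery to be easy. It expected H6 to stay on N6 and to hydrogen bond to O2 as O2 gained charge, and it reasoned that this contact was the main stabilisation in the gas phase. It judged the ketone fairly electrophilic, with the bromine withdrawing and the ring donating, and it expected the branched carbon with its side arms to crowd C5 and raise the barrier slightly. It reasoned that the new carbon-hydrogen bond paid for much, but not all, of the charge separation, and it therefore expected a mildly uphill step to a tight ion pair. It expected that uphill step to place the saddle late, with the weak metal-hydride bond offsetting this.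

Now to the calculation, beginning with the geometry. C5-H3 is 1.76 Å at the top, and at the top Ru3-H3 is 1.74 Å. At the top the angle Ru3-H3-C5 comes to 140°. O2···H6 is 1.91 Å at the top, and at the top N6-H6 measures 1.03 Å. The angle N6-H6-O2 is 157° at the top. O2-C5 is 1.24 Å at the top, and Ru3-N6 is 2.19 Å at the top. Bond lengths at the start and the end are left out, as too few were checked. The guess for C5-H3 at the saddle, 1.55 Å, turned out 0.21 Å too short. For Ru3-H3 in the transition structure the guess stood at 1.86 Å, 0.12 Å too long.

Now the energies. OrbMol v2 aims to copy ωB97M-V/def2-TZVPD, and a small network trained at that level on like steps corrected its electronic energies. Electronic energies contain no zero-point energy, while a hydrogen moves in this step. The scale is gas-phase electronic energy, from the starting form. The step passes through a saddle point 2.4 kcal/mol above the start. The start is one located arrangement of the partners, in one conformer, which need not be the lowest. The guess for the barrier, 11.0 kcal/mol, lay 8.6 kcal/mol too high. The second minimum sits 6.2 kcal/mol below the first. That gives a return barrier of 8.6 kcal/mol. In one direction, forward or back, the barrier lies near the error of the method. On the end minus the start the forecaster named 5.0 kcal/mol, which is 11.2 kcal/mol too high.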